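In `FC(F)[C:7]1=[CH:6][CH2:3][S:9][CH:5]=[CH:8]1>>FC(F)/[C:7]([CH:6]=[CH2:3])=[CH:8]/[CH:5]=[S:9]` one bond has to break, S9-C3, and no two atoms that stand apart in the reactant become bonded. The rest is a shift of double bonds along the chain of atoms. S9-C5 rises to a double bond, C3-C6 rises to a double bond, and C7-C8 rises to a double bond. C6-C7 drops to a single bond, and C8-C5 drops to a single bond. As drawn, from left to right, this step is a six-electron ring opening of a 2H-thiopyran, in which the bond from sulfur to the saturated ring carbon breaks, to an open-chain thiocarbonyl compound with a cis middle double bond.

The ring of the reactant `FC(F)[C:7]1=[CH:6][CH2:3][S:9][CH:5]=[CH:8]1` has six atoms. Sulfur stands in it between the saturated carbon C3, which carries two hydrogens, and C5, which is joined by a double bond to C8. The difluoromethyl group stands on C7, which is joined by a double bond to C6. In the open chain `[CH2:3]=[CH:6]/[C:7](=[CH:8]\[CH:5]=[S:9])C(F)F`, S9 is a terminal atom with a double bond to C5, and C3 is a methylene end with a double bond to C6. The difluoromethyl group stays on C7, which now carries the middle double bond of the chain, the one to C8. Sulfur thus goes from two single bonds in a ring to one double bond at the end of a chain.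

Two conventions apply from here on. Here the level is B3LYP-D3(BJ)/def2-SVP in the gas phase, energies are told in electronic energy and a barrier is measured from the minimum at the reactant end of the path, save where something else is named. The charges are IAO charges and the bond orders are of Wiberg's kind, in the IAO basis.

The bond to follow along the path is S9-C3, the one bond that comes apart. By which place in the stretch has S9-C3 made half of its change? S9-C3 has made half of its change by 48% of the stretch of the path in which the bonds change. Stay with S9-C3: in the calculation, the point at 50% of the stretch of the path in which the bonds change has an electronic energy at B3LYP-D3(BJ)/def2-SVP in the gas phase of 24.4 kcal/mol above the minimum at the reactant end of the path, with 2.45 Å for S9-C3 (bond order 0.50).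

Where does the transition state lie? The transition state lies at 66% of the stretch of the path in which the bonds change.

How high is the climb to that transition state? The calculation gives a 25.3 kcal/mol barrier at B3LYP-D3(BJ)/def2-SVP in the gas phase, in electronic energy, above the minimum at the reactant end of the path. Right beside it stands a 32.9 kcal/mol barrier at ωB97M-V/def2-TZVP//B3LYP-D3(BJ)/def2-SVP in the gas phase, in electronic energy, above the minimum at the reactant end of the path.

The breaking bond S9-C3 serves as the measure for the next question: how far has it come at the transition state? Early or late is judged here by the bond order: the breaking bond has come 74% of its way at the transition state (early under 40%, late over 60%), which makes it late; the place on the way, in per cent of the stretch, is a second measure. Along the path the bonds change in one stage.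

How far apart do S9 and C3 stand near the close of the stretch? The point at 98% of the stretch of the path in which the bonds change has an electronic energy at B3LYP-D3(BJ)/def2-SVP in the gas phase of 24.0 kcal/mol above the minimum at the reactant end of the path, with 2.90 Å for S9-C3 (bond order 0.13).

At 98% of that stretch the path is not yet at its end: the energy there lies 2.2 kcal/mol above the minimum at the product end of the path. The step as drawn comes out with a 21.8 kcal/mol reaction energy at B3LYP-D3(BJ)/def2-SVP in the gas phase, in electronic energy, between the minima at the two ends of the path.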